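As drawn, `N[c:2]1o[cH:7][c:3]([CH3:9])[cH:8]1` is a five-membered ring holding one oxygen. The amino group sits on C2, next to that oxygen. C8 lies between C2 and C3 and carries one hydrogen. C3 bears the methyl carbon C9, and C7 links C3 back to the ring oxygen. In the product `N[C:2]1=[O+][CH-:7][C:3](=[CH2:9])[CH2:8]1` the hydrogen H9 has moved from the methyl carbon to the ring carbon. C9-H9 breaks and C8-H9 forms. C9-C3 and the bond from C2 to the oxygen rise to double bonds, and C2-C8 and C3-C7 drop to single bonds. The drawn product places a positive formal charge on the oxygen and a negative one on C7. C9 and C8 are both bonded to C3, so the reacting atoms C9, H9, C8 and C3 close a ring of four atoms at the transition state.

What would one expect from these structures alone? The forecaster reasoned that a hydrogen bridging two carbons that share no bond should be costly to move. It reasoned that both bonds to H9 would be weak and badly aligned at the saddle point. The forecaster argued that the ring's loss of cyclic conjugation should place the product above the reactant, and that the amino group and the ring oxygen would only partly compensate. The forecaster therefore expected a product-like saddle point. It thought that the old bond to the methyl carbon would stretch before the new bond to the ring carbon shortened. The forecaster pictured a single saddle, and it expected no intermediate on the way.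

Two conventions are needed to follow the path: barriers are counted from the minimum at the reactant end of the path; unless something else is named they are given in electronic energy, in the gas phase, at B3LYP-D3(BJ)/def2-SVP, and bond orders are Wiberg bond orders in the IAO basis.

Near the reactant end the thing to look at is where H9 stands between its two carbons. In the calculation, 9% into the stretch of the path in which the bonds change, the electronic energy at B3LYP-D3(BJ)/def2-SVP in the gas phase stands at 52.7 kcal/mol above the minimum at the reactant end of the path; C8-H9 is 1.85 Å long (bond order 0.03), C9-H9 is 1.26 Å long (0.84).

The next question is where the top of the profile lies. According to the calculation, the transition state comes at 64% of the stretch of the path in which the bonds change. The climb comes out as a barrier of 98.0 kcal/mol in electronic energy above the minimum at the reactant end of the path at B3LYP-D3(BJ)/def2-SVP in the gas phase. A single-point energy on the same geometries gives a barrier of 100.6 kcal/mol in electronic energy above the minimum at the reactant end of the path at ωB97M-V/def2-TZVP//B3LYP-D3(BJ)/def2-SVP in the gas phase. On the height, the blind forecast of 60.0 kcal/mol for the barrier in electronic energy above the minimum at the reactant end of the path at B3LYP-D3(BJ)/def2-SVP in the gas phase came out 38.0 kcal/mol too low. On the position of the saddle point, the blind forecast that the transition state would be late holds: judged by how far the bond changes have come, the transition state is late.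

Beyond the top, the same two distances to H9 are again what to look at. There the calculation shows that 78% into the stretch of the path in which the bonds change, the electronic energy at B3LYP-D3(BJ)/def2-SVP in the gas phase stands at 95.6 kcal/mol above the minimum at the reactant end of the path; C8-H9 is 1.22 Å long (bond order 0.64), C9-H9 is 1.88 Å long (0.12).

How are the two changes at H9 spread over the path? The calculation indicates that C9-H9 reaches half of its change at 48% of the stretch of the path in which the bonds change, and that C8-H9 reaches half of its change at 63% of that stretch. On the sequence, the blind forecast that C9-H9 would change before C8-H9 along the path has the numbers leaning its way: they put C9-H9 ahead, though not by enough on every measure for a firm call. On the course of the path as a whole, the forecast that the path would run in one stage holds: along the path the bonds change in one stage.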